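`C[c:6]1[n:7][cH:8][cH:3][n:10][n:11]1.CC[C:1](C(=O)OC)=[CH2:4]`

C6-C4 and C3-C1 are the two bonds that have to be made in this step, and the drawing has no bond that breaks: `C[c:6]1[n:7][cH:8][cH:3][n:10][n:11]1.CC[C:1](C(=O)OC)=[CH2:4]>>CC[C@:1]1(C(=O)OC)[C@@H:3]2[CH:8]=[N:7][C@@:6](C)([N:11]=[N:10]2)[CH2:4]1`.

As drawn, from left to right, this step is a Diels-Alder reaction of an azine with an alkene.

What are the two molecules on the left? The azine is a six-membered ring of three nitrogens and three carbons. Going round from C6, the ring atoms are N7, C8, C3, N10 and N11, with N11 joined to C6. The alkene has C4 as its methylene end, double-bonded to C1.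

What does each reacting atom carry? C6 bears a methyl group and C3 a hydrogen. C4 bears two hydrogens. C1 bears an ethyl group and a methyl ester group.

Which atoms do the new bonds join? C6-C4 joins the ring carbon with the methyl group to the methylene end. C3-C1 joins the ring carbon with the hydrogen to the alkene carbon with the ethyl and ester groups.

What stands on the right? It is one bicyclic molecule that holds every atom of both partners, with C6 and C3 as bridgeheads. Three bridges of two atoms each link them: N7 and C8, N11 and N10, C4 and C1. Any two bridges make a six-membered ring. The product is drawn with a defined configuration at C1, C3 and C6.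

Which bonds between the old atoms differ as drawn? C4-C1 drops to a single bond. In the product, N11-N10 and N7-C8 are double bonds, while C6-N11, N10-C3, C6-N7 and C8-C3 are single bonds.

The energies are electronic, in the gas phase; one set of geometries, optimised at B3LYP-D3(BJ)/def2-SVP, serves both levels; reaction energies are differences between the separate, relaxed molecules of the two sides. This step's reaction energy is -13.5 kcal/mol at M06-2X/def2-TZVP and -17.4 kcal/mol at ωB97M-V/def2-TZVP; the shift is -3.9 kcal/mol. Within the class, over 586 counted steps, the same change of level shifts the reaction energy by -3.1 kcal/mol in the median, by -3.7 kcal/mol to -2.6 kcal/mol in eight of ten; this step is among those counted and lies under that span. For a further step of this class, the reaction energy at ωB97M-V/def2-TZVP is estimated as the one at M06-2X/def2-TZVP less 3.1 kcal/mol, give or take 0.6 kcal/mol, as far as that span reaches from the median; such a margin covers the move from one level to the other and says nothing of the error left at the second. On this step: -13.5 kcal/mol less 3.1 kcal/mol gives -16.6 kcal/mol; at ωB97M-V/def2-TZVP the calculation gives -17.4 kcal/mol, 0.8 kcal/mol away, outside the margin.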